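`O=[N+]([O-])c1ccc([C:5](=[O:1])[SiH3:9])cc1`

I look at the drawing first. C5 is the carbonyl carbon. It bears O1 by a double bond, the silyl silicon Si9 by a single bond, and a benzene ring. That ring carries a nitro group para to C5. Si9 bears three hydrogens.

The whole change is `O=[N+]([O-])c1ccc([C:5](=[O:1])[SiH3:9])cc1>>O=[N+]([O-])c1ccc([C:5][O:1][SiH3:9])cc1`.

I read the bonds one by one. Si9-O1 forms. Si9-C5 breaks. C5-O1 drops to a single bond. C5 ends with two neighbours, O1 and the ring.

The step drawn here, read from left to right, is a 1,2-shift of silicon from carbon to oxygen in an acylsilane.

What should this cost? The forecaster reasoned that silicon's pull toward oxygen would make the bond trade favourable. It reasoned that the lost carbon-oxygen pi bond would cost more than that trade would return, so the step should be clearly uphill. The forecaster expected the nitro group to make the ring a weaker donor toward C5. That should make both the step and its barrier somewhat dearer than with a plain aryl ring. The forecaster expected a late transition structure not far above the product.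

I fix my terms before any energy. Barriers are counted from the reactant at its lowest located minimum; unless something else is named they are given in electronic energy, in the gas phase, at ωB97M-V/def2-TZVP//B3LYP-D3(BJ)/def2-SVP.

I start from the bare electronic energy. The calculation gives a barrier of 29.4 kcal/mol in electronic energy above the reactant at its lowest located minimum at ωB97M-V/def2-TZVP//B3LYP-D3(BJ)/def2-SVP in the gas phase. The blind forecast of 33.0 kcal/mol for the barrier in electronic energy above the reactant at its lowest located minimum at ωB97M-V/def2-TZVP//B3LYP-D3(BJ)/def2-SVP in the gas phase came out 3.6 kcal/mol too high.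

Now I go through the kinds of energy. Zero-point energy is the vibrational energy a molecule keeps in its lowest vibrational state. With that term included, I get a barrier of 28.9 kcal/mol in electronic energy with zero-point energy above the reactant at its lowest located minimum at ωB97M-V/def2-TZVP//B3LYP-D3(BJ)/def2-SVP in the gas phase. Enthalpy comes next, with a barrier of 28.5 kcal/mol in enthalpy above the reactant at its lowest located minimum at ωB97M-V/def2-TZVP//B3LYP-D3(BJ)/def2-SVP in the gas phase. The harmonic treatment then yields a barrier of 29.6 kcal/mol in free energy (harmonic, 1 atm) above the reactant at its lowest located minimum at ωB97M-V/def2-TZVP//B3LYP-D3(BJ)/def2-SVP in the gas phase. Taking the low modes after Grimme, I find a barrier of 29.3 kcal/mol in free energy (low modes after Grimme, 1 atm) above the reactant at its lowest located minimum at ωB97M-V/def2-TZVP//B3LYP-D3(BJ)/def2-SVP in the gas phase.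

The standard state is the last setting. I switch it for the harmonic case and read a barrier of 29.6 kcal/mol in free energy (harmonic, 1 M) above the reactant at its lowest located minimum at ωB97M-V/def2-TZVP//B3LYP-D3(BJ)/def2-SVP in the gas phase. The Grimme treatment has a barrier of 29.3 kcal/mol in free energy (low modes after Grimme, 1 M) above the reactant at its lowest located minimum at ωB97M-V/def2-TZVP//B3LYP-D3(BJ)/def2-SVP in the gas phase.

Where else can the count begin? A second start yields a barrier of 29.4 kcal/mol in electronic energy above the minimum at the reactant end of the path at ωB97M-V/def2-TZVP//B3LYP-D3(BJ)/def2-SVP in the gas phase.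

Now I go to where the step leads. The step shows a 26.3 kcal/mol reaction energy in electronic energy between the minima at the two ends of the path at ωB97M-V/def2-TZVP//B3LYP-D3(BJ)/def2-SVP in the gas phase. I also find a 26.3 kcal/mol reaction energy in electronic energy between the separate, relaxed molecules of the two sides at ωB97M-V/def2-TZVP//B3LYP-D3(BJ)/def2-SVP in the gas phase. The geometry method has a 32.9 kcal/mol reaction energy in electronic energy between the minima at the two ends of the path at B3LYP-D3(BJ)/def2-SVP in the gas phase. The blind forecast of 22.0 kcal/mol for the reaction energy in electronic energy between the separate, relaxed molecules of the two sides at ωB97M-V/def2-TZVP//B3LYP-D3(BJ)/def2-SVP in the gas phase came out 4.3 kcal/mol too low.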